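`[CH:1]#[N+:2][O-:9].COC(=O)[C:5]1=[CH:4]CCCC1=O>>COC(=O)[C@@:5]12C(=O)CCC[C@@H:4]1[O:9][N:2]=[CH:1]2`

`[CH:1]#[N+:2][O-:9].C[C:5]1=[CH:4]CCCC1=O>>C[C@:5]12C(=O)CCC[C@H:4]1[O:9][N:2]=[CH:1]2`

Taken from left to right as drawn, the one reaction is a 1,3-dipolar cycloaddition of a nitrile oxide to an alkene and so is the other.

The methoxycarbonyl member and the methyl member start from the same nitrile oxide, in which C1 carries one hydrogen and a triple bond to N2, and N2 bears a positive formal charge and is joined to O9, which bears a negative one. The second molecule on the left-hand side of each is a six-membered ring ketone with a double bond between C5 and C4; C5 is bonded to the ketone carbon of the ring, and C4 carries one hydrogen. The right-hand side of each is a single bicyclic molecule. Two bonds form, C1-C5 and O9-C4, and a five-membered ring closes through C1, N2, O9, C4 and C5, fused to the six-membered ring along C5-C4. C5-C4 drops to a single bond, C1-N2 is a double bond on the right-hand side, and the formal charges on N2 and O9 are gone. The one changed group sits on C5, an atom whose bonds change: the methoxycarbonyl member has the methoxycarbonyl group there, and the methyl member has the methyl group. On the left-hand side that group stands on a carbon of the double bond, next to C4; on the right-hand side it stands on the ring-fusion carbon C5, next to C1, C4 and the ketone carbon.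

Either member's reaction energy is a difference between the separate, relaxed molecules of the two sides: right-hand side less left-hand side; lower means more negative or less positive, and a lower member is named only where the two differ by more than 1.0 kcal/mol; the four reaction energies are electronic energies, computed for the gas phase; the four numbers rest on the structures optimised at B3LYP-D3(BJ)/def2-SVP. At B3LYP-D3(BJ)/def2-SVP the methoxycarbonyl member shows a reaction energy of -39.8 kcal/mol, the methyl member one of -36.6 kcal/mol; the methoxycarbonyl member's reaction energy is the lower of the two, by 3.2 kcal/mol. Taken at ωB97M-V/def2-TZVP, the reaction energy is -46.6 kcal/mol in the methoxycarbonyl member's case and -43.8 kcal/mol in the methyl member's; the two differ by 2.8 kcal/mol, with the methoxycarbonyl member the lower. The methyl member's reaction energy less the methoxycarbonyl member's equals the energy of an exchange on paper, in which the methyl member's reaction runs forwards and the methoxycarbonyl member's backwards. The methoxycarbonyl member's reaction energy shifts by -6.8 kcal/mol between B3LYP-D3(BJ)/def2-SVP and ωB97M-V/def2-TZVP; the methyl member's shifts by -7.2 kcal/mol; that takes the difference from +3.2 kcal/mol to +2.8 kcal/mol: a change of 0.4 kcal/mol. For 865 pairs from 961 reactions of the class, signs aside, the median is 7.1 kcal/mol for a reaction energy's shift and 0.5 kcal/mol for a difference's change, and 1.1 kcal/mol bounds the change in eight pairs out of ten; 624 pairs can be ranked at B3LYP-D3(BJ)/def2-SVP, and at ωB97M-V/def2-TZVP the ranking is unchanged in 542, reversed in none and lost, as too close, in 82; that count includes this pair. If the pair is a new one of this class, carry the difference at B3LYP-D3(BJ)/def2-SVP over unchanged; eight times out of ten the difference at ωB97M-V/def2-TZVP lies within 1.1 kcal/mol of that; the lower member stays the lower in 542 of 624 pairs that can be ranked; one reaction energy alone shifts by 7.1 kcal/mol in the median, at least double the 0.5 kcal/mol of a difference; what is measured is the change of level, not the error of either level. Carried over unchanged, this pair's difference would be off by 0.4 kcal/mol, within the 1.1 kcal/mol allowed; the ranking is the same both times: the methoxycarbonyl member lies lower at B3LYP-D3(BJ)/def2-SVP and at ωB97M-V/def2-TZVP.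

How often such an estimate holds was counted on some computed cases of the class; for further cases it may hold less often.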